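Which bonds have to be made, and which broken, in `C[C:4](=[O:9])[C:6](c1ccncc1)=[C:2]=[O:8].C[C:10]#[CH:7]>>C[c:4]1[o:9][c:10](C)[cH:7][c:2](=[O:8])[c:6]1-c1ccncc1`?

As drawn, from left to right, this step is a [4+2] cycloaddition of an alpha-oxoketene with an alkyne to a 4H-pyran-4-one.

Two bonds have to be made: O9-C10 and C2-C7. No bond breaks outright. Every other change is a change of order between atoms that stay joined.

What are the two molecules? The alpha-oxoketene `C[C:4](=[O:9])[C:6](=[C:2]=[O:8])c1ccncc1` has C6 at its centre. C6 bears a pyridine ring, attached through the ring carbon opposite the nitrogen. It is singly bonded to C4 and doubly bonded to C2, and C2 is in turn doubly bonded to O8. C4 bears a methyl group and is doubly bonded to O9. The alkyne `[CH:7]#[C:10]C` has a triple bond between C10 and C7. C10 bears a methyl group, and C7 bears a hydrogen.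

Which end of the alkyne meets which end of the alpha-oxoketene? The chain O9, C4, C6, C2 offers O9 and C2 as its two ends. O9 is joined to C10, the alkyne carbon with the methyl group. C2 is joined to C7, the alkyne carbon with the hydrogen.

Which bonds change their order as drawn? O9-C4 drops to a single bond, and C4-C6 rises to a double bond. C6-C2 drops to a single bond, and C10-C7 drops to a double bond.

What is new in the product `C[c:10]1[cH:7][c:2](=[O:8])[c:6](-c2ccncc2)[c:4](C)[o:9]1`? A six-membered ring of five carbons and one oxygen closes. O9 is now the ring oxygen, and C2 is a ring carbon that keeps O8 as its carbonyl oxygen.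

The geometries come from B3LYP-D3(BJ)/def2-SVP; the barriers, electronic energies in the gas phase, count from the separated molecules. From B3LYP/def2-SVP to B3LYP-D3(BJ)/def2-SVP this step's barrier goes from 20.5 kcal/mol to 14.2 kcal/mol: by -6.3 kcal/mol. In its class, 47 steps computed alike, the same change comes to -5.9 kcal/mol in the median and to between -7.9 kcal/mol and -5.5 kcal/mol in eight of ten: this step lies inside that span. What to allow for on a next step of this class computed alike: 2.0 kcal/mol around the barrier at B3LYP/def2-SVP with the class's median added, as in eight of ten or more of these steps. For this step too the sum came within the allowance: 14.6 kcal/mol, 0.4 kcal/mol from its barrier at B3LYP-D3(BJ)/def2-SVP.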